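`C[C:9](C)=[S+:1][O-:6].CC[C:2]#[C:4]C`

Note to self: start with what sits where. C9 carries two methyl groups and a double bond to S1; S1 bears O6, with a formal plus on S1 and a formal minus on O6. In the alkyne, C2 carries an ethyl group and C4 a methyl group. The step as drawn: `C[C:9](C)=[S+:1][O-:6].CC[C:2]#[C:4]C>>CC[C:2]1=[C:4](C)[O:6][S:1][C:9]1(C)C`.

The step drawn here, read from left to right, is a 1,3-dipolar cycloaddition of a sulfine (a thiocarbonyl oxide) to an alkyne.

C9-C2 and O6-C4 are the two new bonds. C9-S1 drops to a single bond, and C2-C4 goes from triple to double as drawn. The product ring has five atoms: C2, C4, O6, S1 and C9.

The forecaster reasoned that the two methyl groups on C9 and the substituents on both alkyne carbons would hamper the approach of the two ends. It reasoned that the dipole should be stabilized and poorly polarizable. The forecaster assumed that an alkyne with no activating group would keep the orbital gap from being small. It expected all of this to push the barrier up. The forecaster reasoned that two new sigma bonds would pay for the lost carbon-carbon pi bond and the lost delocalization of the dipole. It thought the weak sulfur-oxygen bond in the ring would take some of that back. It expected the sulfur to give up favourable three-center bonding. The forecaster concluded that the step should be clearly exothermic.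

Now the numbers: the level is ωB97M-V/def2-TZVP//B3LYP-D3(BJ)/def2-SVP in the gas phase and the energies are given in electronic energy, unless something else is named; a barrier is counted from the separated molecules. The calculation arrives at a barrier of 25.0 kcal/mol in electronic energy above the separated molecules at ωB97M-V/def2-TZVP//B3LYP-D3(BJ)/def2-SVP in the gas phase. The blind forecast of 23.0 kcal/mol for the barrier in electronic energy above the separated molecules at ωB97M-V/def2-TZVP//B3LYP-D3(BJ)/def2-SVP in the gas phase lies 2.0 kcal/mol under the calculated value and counts as a hit.

Next, the kinds of energy, one at a time. Zero-point energy brings in a barrier of 26.3 kcal/mol in electronic energy with zero-point energy above the separated molecules at ωB97M-V/def2-TZVP//B3LYP-D3(BJ)/def2-SVP in the gas phase. With enthalpy the figure is a barrier of 25.4 kcal/mol in enthalpy above the separated molecules at ωB97M-V/def2-TZVP//B3LYP-D3(BJ)/def2-SVP in the gas phase. Harmonic free energy gives a barrier of 40.6 kcal/mol in free energy (harmonic, 1 atm) above the separated molecules at ωB97M-V/def2-TZVP//B3LYP-D3(BJ)/def2-SVP in the gas phase.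

One more treatment of the vibrations: each vibration's entropy is taken between that of a harmonic oscillator and that of a free rotor, closer to the rotor the softer the vibration, and only the entropy changes. This treatment comes to a barrier of 40.3 kcal/mol in free energy (low modes after Grimme, 1 atm) above the separated molecules at ωB97M-V/def2-TZVP//B3LYP-D3(BJ)/def2-SVP in the gas phase.

The standard state is the remaining switch. The harmonic treatment then stands at a barrier of 38.7 kcal/mol in free energy (harmonic, 1 M) above the separated molecules at ωB97M-V/def2-TZVP//B3LYP-D3(BJ)/def2-SVP in the gas phase. The Grimme treatment stands at a barrier of 38.5 kcal/mol in free energy (low modes after Grimme, 1 M) above the separated molecules at ωB97M-V/def2-TZVP//B3LYP-D3(BJ)/def2-SVP in the gas phase.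

So far every count started at the separated molecules. The other starting point is the complex at the reactant end of the path. From there the climb comes out as a barrier of 30.1 kcal/mol in electronic energy above the complex of the two partners at ωB97M-V/def2-TZVP//B3LYP-D3(BJ)/def2-SVP in the gas phase. The Grimme count from that zero is a barrier of 33.1 kcal/mol in free energy (low modes after Grimme, 1 M) above the complex of the two partners at ωB97M-V/def2-TZVP//B3LYP-D3(BJ)/def2-SVP in the gas phase. Counted from the complex of the two partners the barrier in electronic energy at B3LYP-D3(BJ)/def2-SVP in the gas phase is 7.8 kcal/mol higher than counted from the separated molecules. Keep basis-set superposition in mind: with a double-zeta basis, partners that sit close use each other's basis functions, so the complex and the saddle point both come out a few kcal/mol too low relative to the separated molecules.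

Now where the step leads. The two sides stand at a reaction energy of -46.0 kcal/mol in electronic energy between the separate, relaxed molecules of the two sides at ωB97M-V/def2-TZVP//B3LYP-D3(BJ)/def2-SVP in the gas phase. On the reaction energy, the blind forecast of -30.0 kcal/mol for the reaction energy in electronic energy between the separate, relaxed molecules of the two sides at ωB97M-V/def2-TZVP//B3LYP-D3(BJ)/def2-SVP in the gas phase lies 16.0 kcal/mol over the calculated value. The calculation also has a reaction energy of -45.1 kcal/mol in electronic energy between the minima at the two ends of the path at B3LYP-D3(BJ)/def2-SVP in the gas phase. The path ends with a reaction energy of -38.2 kcal/mol in electronic energy between the minima at the two ends of the path at ωB97M-V/def2-TZVP//B3LYP-D3(BJ)/def2-SVP in the gas phase.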